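The propyl member: `C[CH2:4][CH2:5][O:3][CH:1]=[O:9]>>C[CH:4]=[CH2:5].[O:3]=[CH:1][OH:9]`

The 3-chloropropyl member: `ClC[CH2:4][CH2:5][O:3][CH:1]=[O:9]>>[OH:9][CH:1]=[O:3].ClC[CH:4]=[CH2:5]`

Taken from left to right as drawn, the one reaction is an ester pyrolysis (syn elimination of an acid from a carboxylic or carbonic ester) and so is the other.

One chlorine in place of one hydrogen, on the end carbon of the group on O3, is the single change between the propyl member and the 3-chloropropyl member. The propyl member has propyl formate on its left-hand side, and propene and formic acid on its right-hand side. The 3-chloropropyl member has 3-chloropropyl formate on its left-hand side, and allyl chloride and formic acid on its right-hand side. In both members, H4-O9 forms, while H4-C4 and C5-O3 break. C4-C5 rises to a double bond, O3-C1 rises to a double bond, and C1-O9 drops to a single bond. The chlorine stands on no atom whose bonds change. Its carbon is bonded to C4 on both sides: in the ester, C4 is the middle carbon of the group on O3; in allyl chloride, C4 is an alkene carbon.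

The structures of reactants and products were optimised once, at B3LYP-D3(BJ)/def2-SVP, and both levels use them; right-hand side less left-hand side, taken between the separate, relaxed molecules of the two sides: that is either member's reaction energy; gas phase and electronic energy are common to the four reaction energies; reaction energies are ranked with their signs, the more negative being the lower, and not ranked at 1.0 kcal/mol or less apart.

For the reaction energy at M06-2X/def2-TZVP the calculation returns 18.1 kcal/mol for the propyl member and 19.9 kcal/mol for the 3-chloropropyl member; the difference comes to 1.8 kcal/mol, and the lower value belongs to the propyl member.

At ωB97M-V/def2-TZVP the reaction energy of the propyl member is 17.3 kcal/mol and that of the 3-chloropropyl member 19.1 kcal/mol; the two differ by 1.8 kcal/mol, with the propyl member the lower.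

The difference, the 3-chloropropyl member's reaction energy less the propyl member's, is itself a reaction energy: that of a formal exchange, the 3-chloropropyl member's reaction run forwards and the propyl member's run backwards.

Between M06-2X/def2-TZVP and ωB97M-V/def2-TZVP the shifts in reaction energy are -0.8 kcal/mol for the propyl member, -0.8 kcal/mol for the 3-chloropropyl member: the difference stays at +1.8 kcal/mol, the same to the tenth.

For 153 pairs from 163 reactions of the class, the median shift of a reaction energy is 0.3 kcal/mol in size, the median change of a difference 0.2 kcal/mol; eight in ten differences change by 0.6 kcal/mol or less; for the 79 pairs that can be ranked at M06-2X/def2-TZVP, the ranking at ωB97M-V/def2-TZVP is the same in 71, reversed in none and too close to call in 8; that count includes this pair.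

For one more pair from the class, the difference at ωB97M-V/def2-TZVP can be put equal to the one at M06-2X/def2-TZVP, a rule that is off by 0.6 kcal/mol or less eight times out of ten; the lower member stays the lower in 71 of 79 pairs that can be ranked; single reaction energies are shifted more, but less than twice as much: 0.3 kcal/mol against 0.2 kcal/mol in the median; the accuracy of either level is not what these counts test.

In this pair the difference is the same to the tenth at both settings, within the rule's 0.6 kcal/mol; the propyl member stays the lower member, at M06-2X/def2-TZVP and at ωB97M-V/def2-TZVP.

How often such an estimate holds was counted on some computed cases of the class; for further cases it may hold less often.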